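The question is which bonds change in `COC(=O)[C:2]1=[C:9](c2ccccc2Cl)[C@@H:5]2O[C@H:1]1[CH:4]=[CH:7]2>>COC(=O)[C:2]#[C:9]c1ccccc1Cl.o1[cH:5][cH:7][cH:4][cH:1]1` and what barrier the step carries. The reactant `COC(=O)[C:2]1=[C:9](c2ccccc2Cl)[C@@H:5]2O[C@H:1]1[CH:4]=[CH:7]2` has a methyl ester group on C2 and an ortho-chlorophenyl group on C9; these two carbons share a double bond and bear no hydrogen. Next to them stand the two bridgehead carbons: C1 is bonded to C2, C5 is bonded to C9, and each bridgehead holds one hydrogen and the ring oxygen. The step drawn here, read from left to right, is a retro-Diels-Alder loss of an alkyne from a 7-oxanorbornadiene to a furan. The six-membered carbocycle runs through C1, C2, C9, C5, C7 and C4. The oxygen spans C1 and C5, closing one five-membered ring through C2 and C9 and another through C4 and C7. C4 and C7 each bear one hydrogen and share the other double bond of the bicycle. Two bonds break, C5-C9 and C1-C2, and these are the two links between the bridgeheads and the unit of C2 and C9. No pair of atoms gains a new bond in this step. One fragment is the alkyne `COC(=O)[C:2]#[C:9]c1ccccc1Cl`. In it, C2-C9 rises to a triple bond, with the ester group on C2 and the ortho-chlorophenyl group on C9. The other fragment is the furan `[cH:4]1[cH:7][cH:5]o[cH:1]1`, whose five-membered ring holds the oxygen with C5, C7, C4 and C1. Written with alternating bonds, C5-C7 and C4-C1 each rise to a double bond, and C7-C4 drops to a single bond. Both barriers are electronic energies in the gas phase, counted from the reactant at its lowest located minimum, on geometries from B3LYP-D3(BJ)/def2-SVP. The barrier of this step: 31.4 kcal/mol at B3LYP/def2-SVP; 32.9 kcal/mol at B3LYP-D3(BJ)/def2-SVP; the move, +1.5 kcal/mol. Eight of ten of the 193 steps of its class computed alike show a move between -0.5 kcal/mol and +0.7 kcal/mol, with a median of 0.0 kcal/mol: this step lies over the upper end of that span. Between B3LYP/def2-SVP and B3LYP-D3(BJ)/def2-SVP the class's median move is small, 0.0 kcal/mol: on a next step of this class computed alike it is the allowance that counts: 0.7 kcal/mol around the barrier at B3LYP/def2-SVP with the median added, as in eight of ten or more of these steps. This step's own sum, 31.4 kcal/mol, misses its barrier at B3LYP-D3(BJ)/def2-SVP by 1.5 kcal/mol: more than the allowance; taken as it is, the barrier at B3LYP/def2-SVP misses that at B3LYP-D3(BJ)/def2-SVP by 1.5 kcal/mol; this step is one of the 193 steps counted. This step's barrier is better taken from ωB97M-V/def2-TZVP, which on the same geometries gives 40.2 kcal/mol.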